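`CC[C:9]1=[C:4](Cl)[CH2:1][N:6]=[N:5][CH2:8]1>>CC[C:9]([C:4](Cl)=[CH2:1])=[CH2:8].[N:6]#[N:5]`

`C[Si](C)(C)[C:9]1=[C:4](Cl)[CH2:1][N:6]=[N:5][CH2:8]1>>C[Si](C)(C)[C:9]([C:4](Cl)=[CH2:1])=[CH2:8].[N:6]#[N:5]`

Taken from left to right as drawn, the one reaction is a retro-Diels-Alder loss of dinitrogen from a 3,6-dihydropyridazine to a diene and so is the other.

The single change between the two structures is the group on C9: an ethyl group in the ethyl member, a trimethylsilyl group in the trimethylsilyl member. On the left-hand side of each reaction I have one molecule, a six-membered ring built from C1, C4, C9, C8, N5 and N6, with a chlorine on C4. On the right-hand side I have two molecules: dinitrogen, made up of N5 and N6, and an open-chain diene with C1 and C8 as its methylene ends. The same bonds change in both members. C1-N6 breaks and C8-N5 breaks, which leaves no ring. C1-C4 and C9-C8 each rise to a double bond. C4-C9 drops to a single bond. N5-N6, drawn double on the left, is drawn triple on the right. On the left-hand side the group sits on C9, a ring carbon at one end of the C4-C9 double bond and next to C8, the carbon bonded to N5. On the right-hand side it sits on C9 again, the diene carbon joined to C4 and C8. On both sides, then, the group stands directly on an atom whose bonds change.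

For both members the reaction energy is taken between the separate, relaxed molecules of the two sides, right-hand side less left-hand side; what is compared throughout is the reaction energy at B3LYP-D3(BJ)/def2-SVP in the gas phase; lower means more negative or less positive, and a lower member is named only where the two differ by more than 1.0 kcal/mol; the structures of reactants and products were optimised once, at B3LYP-D3(BJ)/def2-SVP, and their harmonic frequencies come from that level too; in the zero-point-corrected energy each molecule's electronic energy is raised by the zero-point energy of its harmonic vibrations.

In electronic energy the reaction energy of the ethyl member is -29.1 kcal/mol and that of the trimethylsilyl member -27.6 kcal/mol: the ethyl member is lower in reaction energy by 1.5 kcal/mol.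

In the zero-point-corrected energy the ethyl member shows a reaction energy of -33.0 kcal/mol, the trimethylsilyl member one of -31.9 kcal/mol: a difference of 1.1 kcal/mol, and the ethyl member lies lower.

Run the trimethylsilyl member's reaction forwards and the ethyl member's backwards, on paper: the energy of that exchange is the trimethylsilyl member's reaction energy less the ethyl member's.

Between electronic energy and the zero-point-corrected energy the shifts in reaction energy are -3.9 kcal/mol for the ethyl member, -4.3 kcal/mol for the trimethylsilyl member: the difference goes from +1.5 kcal/mol to +1.1 kcal/mol, a change of 0.4 kcal/mol.

In this class, where 315 pairs of 253 reactions are counted, one reaction energy shifts by 4.0 kcal/mol and a pair's difference by 0.2 kcal/mol (median sizes); in eight pairs out of ten the difference changes by 0.4 kcal/mol at most; a lower member can be named in electronic energy in 240 pairs: in the zero-point-corrected energy the same member is lower in 230, the other in none, and the call is too close in 10; that count includes this pair.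

If a further pair from the class is to be judged, take the difference as it stands in electronic energy and use that value in the zero-point-corrected energy: eight pairs out of ten stay within 0.4 kcal/mol; the ranking is kept in 230 of 240 ranked pairs; one reaction energy alone shifts by 4.0 kcal/mol in the median, at least double the 0.2 kcal/mol of a difference; the 0.4 kcal/mol reflects how the differences scatter, not how accurate the harmonic treatment is.

This pair's own difference changes by 0.4 kcal/mol between the two settings, within the rule's 0.4 kcal/mol; and the ethyl member keeps the lower reaction energy from electronic energy to the zero-point-corrected energy.

How often such an estimate holds was counted on some computed cases of the class; for further cases it may hold less often.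

B3LYP-D3(BJ)/def2-SVP puts the electronic reaction energies too high: on the same geometries ωB97M-V/def2-TZVP gives -35.0 kcal/mol for the ethyl member and -33.8 kcal/mol for the trimethylsilyl member.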